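On seeing `CN(C)[C:2](=[CH2:3])[O:4][CH2:7]/[CH:5]=[CH:1]/C(F)F` and `CN(C)[C:2]([CH2:3][C@@H:1](C(F)F)[CH:5]=[CH2:7])=[O:4]`, the forecaster thought of a shift within a ring of six reacting atoms. As drawn, these atoms are C3, C2, O4, C7, C5 and C1. C3-C1 forms and O4-C7 breaks. C2-O4 rises to a double bond and so does C7-C5. C3-C2 drops to a single bond and so does C5-C1. C2 carries the dimethylamino group, and C1 carries the difluoromethyl group.

The forecaster reasoned that the dimethylamino group would feed electron density into the vinyl fragment and give the step a polar character. The ring was expected to open toward an enamine-like fragment and an allyl-like fragment. From this the forecaster inferred that the breaking carbon-oxygen bond would be quite stretched at the saddle point and that the forming carbon-carbon bond would be the longer contact of the two. The forecaster argued that the amide carbonyl of the product would be strong and that the step should therefore release energy. On that reasoning the transition state was expected to lie on the early side. For the barrier, the forecaster assumed that the amino group would bring it down. The difluoromethyl group was expected to help the bond-forming end a little and to hurt the allyl-like end, which should leave a small penalty overall.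

The optimised saddle point is a chair with a single imaginary frequency of 522i cm-1. In that geometry the new contact appears as C3-C1 measuring 2.34 Å at the transition state. The forecast of 2.40 Å for C3-C1 is 0.06 Å longer than the calculated value and counts as a hit. The path ends with C3-C1 measuring 1.54 Å at the product end of the path. For the carbon-oxygen bond the starting value is O4-C7 measuring 1.43 Å at the reactant end of the path, and the saddle point has O4-C7 measuring 1.81 Å at the transition state. On this second length, the forecast of 2.05 Å for O4-C7 is 0.24 Å longer than the calculated value.

The next question is how far the bonding has moved; by bond order is meant the Wiberg bond order in the IAO basis, by charge the IAO charge, at B3LYP-D3(BJ)/def2-SVP. According to the calculation, C3-C1 has made 32% of its change in bond order at the transition state, and O4-C7 has made 45% of its change in bond order. For the pair, the two forming and breaking bonds have made 38% of their change in bond order on average. As for the position along the path, the blind forecast that the transition state would be early holds: this is an early transition state. The path has a single stage.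

The energies need a convention: unless something else is named, an energy here is an electronic energy at PBE0-D3(BJ)/def2-TZVP on geometries from B3LYP-D3(BJ)/def2-SVP in the gas phase, and a barrier is counted from the reactant at its lowest located minimum. The step has a reaction energy in electronic energy between the separate, relaxed molecules of the two sides at PBE0-D3(BJ)/def2-TZVP//B3LYP-D3(BJ)/def2-SVP in the gas phase that comes to -33.9 kcal/mol. A continuum medium was also tried: going from the gas phase to the SMD (solvation model based on density) continuum model of acetonitrile at B3LYP-D3(BJ)/def2-SVP, in electronic energy, moves the barrier, counted from the reactant at its lowest located minimum, by 0.2 kcal/mol, which counts as about the same. Across the functionals, the barrier in electronic energy above the reactant at its lowest located minimum in the gas phase, always with the saddle point and the minima on both sides as optimised at B3LYP-D3(BJ)/def2-SVP, comes to 20.1 kcal/mol at B3LYP-D3(BJ)/def2-SVP, 24.7 kcal/mol at M06-2X/6-311+G(d,p), 25.7 kcal/mol at ωB97X-D/def2-SVP, 25.6 kcal/mol at ωB97X-D/def2-TZVP and 22.1 kcal/mol at PBE0-D3(BJ)/def2-TZVP. The blind forecast of 24.0 kcal/mol for the barrier in electronic energy above the reactant at its lowest located minimum at PBE0-D3(BJ)/def2-TZVP//B3LYP-D3(BJ)/def2-SVP in the gas phase lies 1.9 kcal/mol over the calculated value and counts as a hit.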